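Read the groups straight off the drawing, `C[C@@H:8]1[CH:7]=[C:1](c2ccoc2)[O:6]1>>C/[CH:8]=[CH:7]/[C:1](c1ccoc1)=[O:6]`: C8 carries a methyl group and one hydrogen, C7 carries one hydrogen, and C1 carries a furan ring. On the left stands `C[C@@H:8]1[CH:7]=[C:1](c2ccoc2)[O:6]1`, a single molecule with, beside the furan, a ring of four atoms, three carbons and one oxygen. On the right stands `C/[CH:8]=[CH:7]/[C:1](=[O:6])c1ccoc1`, a single molecule again, an alpha,beta-unsaturated ketone. As drawn, from left to right, this step is a four-electron ring opening of a 2H-oxete. Which bond is gone on the right? O6-C8 breaks, and the ring of the left side opens with it. Which bonds are new? No bond forms between atoms that were apart on the left; what you find instead is a new distribution of double bonds over the atoms of the old ring. C1-C7, the double bond on the left, drops to a single bond. C7-C8 rises to a double bond. O6-C1 rises to a double bond, and O6 is now the carbonyl oxygen. What does that leave you with? Read from the methyl group, the chain of the product runs through C8 and C7 to C1, and the furan ring stands on that carbonyl carbon. And what of the stereocentre at C8? It exists on the left alone: on the right C8 is a doubly bonded carbon, and the C7-C8 double bond is drawn trans. Geometries, harmonic frequencies and energies are all computed at B3LYP-D3(BJ)/def2-SVP in the gas phase; each reaction energy is the difference between the reactant and the product, each at its lowest located minimum: what the product side has, less what the reactant side has; in this class one molecule becomes another; 298.15 K, every species an ideal gas at 1 atm. This step has an electronic reaction energy of -28.2 kcal/mol; in free energy it stands at -29.3 kcal/mol: a correction of -1.1 kcal/mol. The entropy term alone comes to -1.2 kcal/mol: as many molecules leave as entered, and what changes is mostly vibration; beside the entropy term stands +0.1 kcal/mol of zero-point energy and thermal enthalpy. Over all 14,077 computed steps in which one molecule becomes another, whatever their class, none larger than 26 non-hydrogen atoms, the median correction is 0.0 kcal/mol, four in five from -1.7 kcal/mol to +2.8 kcal/mol; a step of an unknown class can go by its electronic reaction energy alone, give or take 2.8 kcal/mol. -1.3 kcal/mol is the median correction of 319 counted steps of this one class; four in five of them lie from -2.0 kcal/mol to -0.7 kcal/mol; the step told here stands inside that range. Knowing the class sharpens the estimate: take 1.3 kcal/mol off the electronic reaction energy of a further step to reach the one in free energy, margin 0.7 kcal/mol, that range's farthest reach from its median; such a margin covers the correction alone and says nothing of how accurate either reaction energy is. Here the rule by the count of molecules leaves -28.2 kcal/mol as it stands, and the calculation gives -29.3 kcal/mol: a gap of 1.1 kcal/mol, inside that rule's margin of 2.8 kcal/mol. Worked with the class's median, -28.2 kcal/mol less 1.3 kcal/mol comes to -29.5 kcal/mol, 0.2 kcal/mol from the computed -29.3 kcal/mol, inside the class's margin of 0.7 kcal/mol; on this step the class's rule is the closer of the two.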